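Which bonds change in this step, and what sits at its reacting atoms?

In the reactant `COC(OC)[C-:7]([CH:2]=[CH2:8])[N+:5]#[C:1]C`, C7 bears a dimethoxymethyl group and a vinyl group, whose inner carbon is C2 and whose terminal carbon is C8, and it carries a formal negative charge. N5, with a formal positive charge, links C7 to C1 by a single bond on one side and a triple bond on the other, and C1 bears a methyl group. The product is `COC(OC)[C:7]1=[CH:2][CH2:8][C:1](C)=[N:5]1`, a neutral five-membered ring.

As drawn, from left to right, this step is a 1,5-electrocyclisation of a C-vinyl nitrile ylide.

The new bond is C1-C8: it joins the terminal carbon of the vinyl group to the carbon that bears the methyl group, and it closes the ring of C7, C2, C8, C1 and N5. No bond between two atoms is lost. C2-C8 drops to a single bond, C7-C2 rises to a double bond, and C1-N5 goes from triple to double. C8 carries two hydrogens and C2 carries one. In the ring, C7 carries the dimethoxymethyl group and stands between N5 and C2, so it is no end of the new bond.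

The geometries come from B3LYP-D3(BJ)/def2-SVP and stay the same at both levels; reaction energies are differences between the reactant and the product, each at its lowest located minimum; electronic energies in the gas phase are used throughout.

From B3LYP-D3(BJ)/def2-SVP to ωB97M-V/def2-TZVP this step's reaction energy goes from -42.1 kcal/mol to -52.0 kcal/mol: a shift of -9.9 kcal/mol.

Among the 99 steps counted for this class, the same change of level shifts the reaction energy by -8.9 kcal/mol in the median, by -9.8 kcal/mol to -7.5 kcal/mol in eight of ten; this step is among those counted and lies under that span.

Given a further step of the class, take 8.9 kcal/mol off its reaction energy at B3LYP-D3(BJ)/def2-SVP to estimate the one at ωB97M-V/def2-TZVP, with a margin of 1.4 kcal/mol, as far as that span reaches from the median; what the margin covers is the shift's spread among the counted steps, not the error of either level.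

For this step the rule yields -42.1 kcal/mol less 8.9 kcal/mol, that is -51.0 kcal/mol, where ωB97M-V/def2-TZVP gives -52.0 kcal/mol; the two values lie 1.0 kcal/mol apart, inside the margin; since the margin is the span's longer side, a step beyond the end nearer the median can still lie inside it.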